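The bonds that have to change all stand in `C[C@H:1]1[C:6](=[O:2])[CH2:4][CH:9]=[C:8]1Br>>C/[CH:1]=[C:8](/Br)[CH:9]=[CH2:4].[C-:6]#[O+:2]`. Two bonds break, C1-C6 and C4-C6, and both of them end at the carbonyl carbon C6. No bond forms between atoms that were unconnected. C1-C8 rises to a double bond, and so does C9-C4. C8-C9 drops to a single bond. C6-O2, drawn as a double bond in the ketone, ends as the triple bond of carbon monoxide.

Read the left side as any synthetic chemist reads a drawing. The reactant `C[C@H:1]1[C:6](=[O:2])[CH2:4][CH:9]=[C:8]1Br` is a five-membered ring made of C1, C6, C4, C9 and C8. C1 carries the methyl group and C8 carries the bromine. C4 is the ring's methylene carbon, and the ring double bond joins C8 and C9. On the right the ring is gone. C1, C8, C9 and C4 now make up the chain of the diene `[CH2:4]=[CH:9]/[C:8](Br)=[CH:1]\C`, with the methyl group still on C1 and the bromine still on C8, and `[C-]#[O+]` stands apart as a separate molecule.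

The step drawn here, read from left to right, is a cheletropic loss of carbon monoxide from a cyclic ketone to a diene.

The saddle point and the minima on both sides were optimised at B3LYP-D3(BJ)/def2-SVP, and every other level here is a single point on those geometries. Two things are open. How high does the saddle point stand above the ketone? And when the same structures go to another level, which way does the barrier shift, and by how much?

What follows is electronic energy at B3LYP-D3(BJ)/def2-SVP in the gas phase wherever nothing else is named, with each barrier counted from the reactant at its lowest located minimum.

The shifts come first, starting from the other level built on the same functional. In electronic energy in the gas phase, the change from B3LYP-D3(BJ)/def2-SVP to B3LYP/6-31G(d)//B3LYP-D3(BJ)/def2-SVP lowers the barrier, counted from the reactant at its lowest located minimum, by 1.2 kcal/mol (this shift includes the effect of dropping the dispersion correction). Next comes the other functional, on the basis set of the geometry's own level. In electronic energy in the gas phase, the change from B3LYP-D3(BJ)/def2-SVP to PBE0-D3(BJ)/def2-SVP//B3LYP-D3(BJ)/def2-SVP raises the barrier, counted from the reactant at its lowest located minimum, by 7.4 kcal/mol. The same functional on the other basis set is the last of the three. In electronic energy in the gas phase, the change from B3LYP-D3(BJ)/def2-SVP to PBE0-D3(BJ)/def2-TZVP//B3LYP-D3(BJ)/def2-SVP raises the barrier, counted from the reactant at its lowest located minimum, by 3.6 kcal/mol.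

Now the barriers themselves, in the same order, opening with the level that supplied the geometries. The ketone faces a barrier in electronic energy above the reactant at its lowest located minimum at B3LYP-D3(BJ)/def2-SVP in the gas phase that comes to 56.6 kcal/mol. The first single point gives the same step a barrier in electronic energy above the reactant at its lowest located minimum at B3LYP/6-31G(d)//B3LYP-D3(BJ)/def2-SVP in the gas phase that comes to 55.3 kcal/mol. Next in line, the calculation has a barrier in electronic energy above the reactant at its lowest located minimum at PBE0-D3(BJ)/def2-SVP//B3LYP-D3(BJ)/def2-SVP in the gas phase that comes to 64.0 kcal/mol. The final single point assigns the step a barrier in electronic energy above the reactant at its lowest located minimum at PBE0-D3(BJ)/def2-TZVP//B3LYP-D3(BJ)/def2-SVP in the gas phase that comes to 60.2 kcal/mol.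

That leaves the other end of the step, with the diene and carbon monoxide set against the ketone. The computed step carries a 29.2 kcal/mol reaction energy in electronic energy between the separate, relaxed molecules of the two sides at B3LYP-D3(BJ)/def2-SVP in the gas phase. The first single point shows a 25.1 kcal/mol reaction energy in electronic energy between the separate, relaxed molecules of the two sides at B3LYP/6-31G(d)//B3LYP-D3(BJ)/def2-SVP in the gas phase. The next one comes with a 39.4 kcal/mol reaction energy in electronic energy between the separate, relaxed molecules of the two sides at PBE0-D3(BJ)/def2-SVP//B3LYP-D3(BJ)/def2-SVP in the gas phase. The final single point carries a 33.9 kcal/mol reaction energy in electronic energy between the separate, relaxed molecules of the two sides at PBE0-D3(BJ)/def2-TZVP//B3LYP-D3(BJ)/def2-SVP in the gas phase. Outside that comparison, ωB97M-V/def2-TZVP, which benchmarks usually find more accurate, gives this step a reaction energy of +25.0 kcal/mol on the same geometries. ωB97M-V/def2-TZVP also gives this step a barrier of 59.4 kcal/mol, though there it is not clearly the better level.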